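`[Pd+:1](<-[P:4](C)(C(C)(C)C)C(C)(C)C)([c:2]1c(ccs1)CO[C@@H]1c2c(S[C@@H]1Cn1cncc1)cc(cc2)C(F)(F)F)<-[OH:3][B-:5](O)(O)[c:6]1ccc(cc1)F`

Around Pd1 you find a phosphorus donor at P4, a thiophene ring bonded through C2, and the oxygen O3 of a boronate. The thiophene also carries a side chain that runs through an ether oxygen to a fused benzene and sulfur ring system, which bears a trifluoromethyl group and an imidazolylmethyl arm. `[Pd+:1](<-[P:4](C)(C(C)(C)C)C(C)(C)C)([c:2]1c(ccs1)CO[C@@H]1c2c(S[C@@H]1Cn1cncc1)cc(cc2)C(F)(F)F)<-[OH:3][B-:5](O)(O)[c:6]1ccc(cc1)F>>[Pd:1](<-[OH:3][B:5](O)O)([c:6]1ccc(F)cc1)([c:2]1sccc1CO[C@H]1[C@H](Sc2c1ccc(c2)C(F)(F)F)Cn1ccnc1)<-[P:4](C)(C(C)(C)C)C(C)(C)C` Pd1 carries the positive charge and B5 the negative one, and B5 holds three oxygens, O3 among them, plus the fluorophenyl ring through C6. What holds P4 in place? P4 belongs to di-tert-butylmethylphosphine. What kind of step are you looking at? The change drawn is a transmetalation from a bound boronate. Which bonds change? Pd1-C6 forms and C6-B5 breaks. Only this step of the coupling was computed, starting from the bound boronate. Where is C6 before anything moves? The drawing leaves it out, but C6 bridges B5 and Pd1 from the start. The neural network potential OrbMol v2 provided energies and geometries.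

A forecaster looked at this drawing alone. The forecaster took palladium for a cationic, square-planar centre whose fourth site was held by O3, with C6 already leaning onto the metal opposite the phosphine. O3, set across from the strongly donating thienyl carbon, seemed weakly held yet likely to stay attached, leaving C6 to slide from boron to palladium within a ring of four atoms. The electron-rich tetrahedral boron and a fairly good migrating aryl group, only slightly weakened by its para fluorine, suggested a low barrier, since contact already existed, the metal was strongly electrophilic, and the cost lay mostly in straining the ring and flattening boron. At the saddle point, the forecaster pictured boron partly planarised, the carbon-boron bond stretched, and the forming bond already near its final length. For the overall energy, the forecaster counted the end of charge separation and the strong new metal-aryl bond in favour, and set against them the lost boron-carbon bond, the weak donation from boric acid across from C2, and crowding between the cis aryl groups and the phosphine. The verdict was moderate exothermicity.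

Now to the calculation. The potential mimics ωB97M-V in def2-TZVPD. How tall is the climb? Gas-phase electronic energy is meant, counted from the starting minimum. The path crosses a 7.2 kcal/mol barrier. The path was followed from a single starting conformer. The forecast of 10.0 kcal/mol for the barrier came out 2.8 kcal/mol too high. And where does the step end? The second minimum sits 5.0 kcal/mol below the first, and the profile also gives 12.2 kcal/mol for the reverse step. The forecast of -14.0 kcal/mol for end minus start lay 9.0 kcal/mol too low.

How far does the new bond travel? Pd1-C6 is 2.33 Å in the form it leaves, 2.15 Å in the transition structure and 2.03 Å in the form it reaches. The guess for the forming bond at the transition state, 2.17 Å, proved 0.02 Å too long. What about the bond that breaks? C6-B5 is 1.68 Å in the form it leaves and 2.00 Å in the transition structure. The forecast of 1.85 Å for the breaking bond at the saddle point proved 0.15 Å too short. What happens at boron as the aryl group departs? At the transition state B5-O3 is 1.47 Å; it is 1.53 Å in the form it leaves and 1.40 Å in the form it reaches. The sum of the three oxygen-boron-oxygen angles at B5 goes from 326° in the form it leaves to 341° in the transition structure and to 360° in the form it reaches. Does O3 stay on the metal? Pd1-O3 is 2.12 Å in the form it leaves and 2.16 Å at the transition state. And how do the groups around the metal line up? At the saddle point the four atoms on Pd1 pair off, C6 across from P4 and O3 across from C2. At the saddle point the angle P4-Pd1-C6 is 175°, in the form it reaches 171°.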